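Let us put the step on the board, `CC/[CH:4]=[CH:3]/C(=[OH+])/[CH:6]=[CH:1]/C(F)(F)F>>CC[C@@H:4]1[CH+:3]C(O)=[CH:6][C@H:1]1C(F)(F)F`, and name the bonds. C4-C1 forms as a new bond, and no bond breaks in the drawing. C4-C3 drops to a single bond, and C6-C1 and the carbon-oxygen bond of the protonated carbonyl drop to single bonds as well, while the bond from the carbonyl carbon to C6 rises to a double bond. The positive charge drawn on the oxygen of the reactant stands on C3 in the product. The product as drawn carries a five-membered ring. The ethyl group stands on C4 and the trifluoromethyl group on C1.

As drawn, from left to right, this step is a Nazarov cyclisation.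

So what do we mean when we ask how high this step stands? Which kind of energy do we quote, and how far does the number travel when we change the kind or the method? Before any number, we fix our convention: what follows is electronic energy at ωB97M-V/def2-TZVP on geometries from B3LYP-D3(BJ)/def2-SVP in the gas phase wherever nothing else is named, with each barrier counted from the reactant at its lowest located minimum. On that footing the saddle point carries a 21.0 kcal/mol barrier in electronic energy above the reactant at its lowest located minimum at ωB97M-V/def2-TZVP//B3LYP-D3(BJ)/def2-SVP in the gas phase.

Now we walk through the kinds of energy, one at a time, on that one saddle point. With zero-point energy counted, the calculation has a 20.2 kcal/mol barrier in electronic energy with zero-point energy above the reactant at its lowest located minimum at ωB97M-V/def2-TZVP//B3LYP-D3(BJ)/def2-SVP in the gas phase. Enthalpy brings us to a 19.5 kcal/mol barrier in enthalpy above the reactant at its lowest located minimum at ωB97M-V/def2-TZVP//B3LYP-D3(BJ)/def2-SVP in the gas phase. Taking the free energy next, we write down a 21.7 kcal/mol barrier in free energy (harmonic, 1 atm) above the reactant at its lowest located minimum at ωB97M-V/def2-TZVP//B3LYP-D3(BJ)/def2-SVP in the gas phase. Then we swap the treatment of the low modes and arrive at a 21.2 kcal/mol barrier in free energy (low modes after Grimme, 1 atm) above the reactant at its lowest located minimum at ωB97M-V/def2-TZVP//B3LYP-D3(BJ)/def2-SVP in the gas phase.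

One choice remains on the board. The standard state of a free energy for a dissolved species is the reference concentration at which that species is taken to stand when the energy is quoted. With the harmonic treatment, the other standard state gives a 21.7 kcal/mol barrier in free energy (harmonic, 1 M) above the reactant at its lowest located minimum at ωB97M-V/def2-TZVP//B3LYP-D3(BJ)/def2-SVP in the gas phase. With the Grimme treatment, it gives a 21.2 kcal/mol barrier in free energy (low modes after Grimme, 1 M) above the reactant at its lowest located minimum at ωB97M-V/def2-TZVP//B3LYP-D3(BJ)/def2-SVP in the gas phase.

We can make the same walk on the method used for the optimisation. There, going from electronic energy to enthalpy at B3LYP-D3(BJ)/def2-SVP in the gas phase lowers the barrier, counted from the reactant at its lowest located minimum, by 1.5 kcal/mol. There too, going from electronic energy to free energy (low modes after Grimme, 1 M) at B3LYP-D3(BJ)/def2-SVP in the gas phase moves the barrier, counted from the reactant at its lowest located minimum, by 0.2 kcal/mol, which counts as about the same.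

Now we hold the geometries still and change the method. Set side by side, the barrier in electronic energy above the reactant at its lowest located minimum in the gas phase, always with the saddle point and the minima on both sides as optimised at B3LYP-D3(BJ)/def2-SVP, comes to 22.6 kcal/mol at B3LYP-D3(BJ)/def2-SVP, 23.5 kcal/mol at B3LYP-D3(BJ)/def2-TZVP, 21.0 kcal/mol at M06-2X/6-311+G(d,p), 21.7 kcal/mol at ωB97X-D/def2-TZVP and 21.0 kcal/mol at ωB97M-V/def2-TZVP. We take the shifts against the geometry's own level one by one. Changing the basis set alone, in electronic energy in the gas phase, the change from B3LYP-D3(BJ)/def2-SVP to B3LYP-D3(BJ)/def2-TZVP//B3LYP-D3(BJ)/def2-SVP moves the barrier, counted from the reactant at its lowest located minimum, by 0.9 kcal/mol, which counts as about the same. Then, in electronic energy in the gas phase, the change from B3LYP-D3(BJ)/def2-SVP to M06-2X/6-311+G(d,p)//B3LYP-D3(BJ)/def2-SVP lowers the barrier, counted from the reactant at its lowest located minimum, by 1.6 kcal/mol. And, in electronic energy in the gas phase, the change from B3LYP-D3(BJ)/def2-SVP to ωB97X-D/def2-TZVP//B3LYP-D3(BJ)/def2-SVP moves the barrier, counted from the reactant at its lowest located minimum, by 0.9 kcal/mol, which counts as about the same.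

Where does the step lead? The step has a reaction energy of 4.6 kcal/mol in electronic energy between the minima at the two ends of the path at B3LYP-D3(BJ)/def2-SVP in the gas phase. It also has a reaction energy of 2.6 kcal/mol in electronic energy between the minima at the two ends of the path at ωB97M-V/def2-TZVP//B3LYP-D3(BJ)/def2-SVP in the gas phase.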